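One pair of molecules, two ways to join them. The starting structures are `[CH:4]#[N+:8][CH2-:6]` and `C[C:7]#[C:9]c1ccccn1`. I read the first one. C4 carries one hydrogen and has a triple bond to N8. N8 carries the formal plus charge. C6 carries two hydrogens and the formal minus charge. Now the second one. C7 bears the methyl group, C9 bears the pyridyl group, and a triple bond joins them. The two carbon ends of the first molecule have to bond to the two carbons of that triple bond. Two bonds form on each path, and the paths differ in which end meets which carbon.

Path 2 is drawn as `[CH:4]#[N+:8][CH2-:6].C[C:7]#[C:9]c1ccccn1>>C[C:7]1=[C:9](c2ccccn2)[CH:4]=[N:8][CH2:6]1`. Here C4-C9 forms and C6-C7 forms. The product is `CC1=C(c2ccccn2)C=NC1`. Path 1 is drawn as `[CH:4]#[N+:8][CH2-:6].C[C:7]#[C:9]c1ccccn1>>C[C:7]1=[C:9](c2ccccn2)[CH2:6][N:8]=[CH:4]1`. Here C4-C7 forms and C6-C9 forms. The product is `C[C:7]1=[C:9](c2ccccn2)[CH2:6][N:8]=[CH:4]1`. Each product holds a five-membered ring with one nitrogen in it. In the path 2 product the pyridyl-bearing carbon is bonded to C4. In the path 1 product it is bonded to C6.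

I have three things to settle. How far has each new bond come at its transition state? How high is each barrier? What tells the two transition states apart?

I take path 2 and look at its new bonds. By bond order is meant the Wiberg bond order in the IAO basis, by charge the IAO charge, at B3LYP-D3(BJ)/def2-SVP. At the transition state of path 2 the reacting atoms form a ring of five atoms. C4-C9 has covered 18% of the way to its product bond order at the transition state of path 2, and C6-C7 has covered 17% of the way to its product bond order. C4-C9 and C6-C7 are about equally far along at the transition state of path 2.

Now path 1, with its other pairing. C4-C7 has covered 21% of the way to its product bond order at the transition state of path 1, and C6-C9 has covered 18% of the way to its product bond order. C4-C7 and C6-C9 are about equally far along at the transition state of path 1. I can place both saddle points on their paths: the transition state is early in both paths.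

Next come the energies. Unless something else is named, an energy here is an electronic energy at ωB97M-V/def2-TZVP on geometries from B3LYP-D3(BJ)/def2-SVP in the gas phase, and a barrier is counted from the separated molecules. I check the two ends of the paths. The reaction energy in electronic energy between the separate, relaxed molecules of the two sides at ωB97M-V/def2-TZVP//B3LYP-D3(BJ)/def2-SVP in the gas phase on path 2, -95.6 kcal/mol, and that on path 1, -95.9 kcal/mol, are about the same. Now the heights above the common zero. From path 2 to path 1 the barrier in electronic energy above the separated molecules at ωB97M-V/def2-TZVP//B3LYP-D3(BJ)/def2-SVP in the gas phase goes down by 2.2 kcal/mol, from 10.4 kcal/mol to 8.2 kcal/mol. Path 1 is favoured over path 2, of the paths computed. I set a second pair of numbers beside these: the barrier in electronic energy above the separated molecules at B3LYP-D3(BJ)/def2-SVP in the gas phase on path 1, 5.5 kcal/mol, is lower than that on path 2, 7.7 kcal/mol.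

What tells the two transition states apart? I go through the reacting carbons one at a time. The carbons of the triple bond come to hand. Path 2 shows a charge of -0.09 e on C9 at the transition state of path 2 and a charge of -0.06 e on C7. Path 1 shows a charge of -0.11 e on C9 at the transition state of path 1 and a charge of -0.02 e on C7. Now the methylene end. The charge on C6 at the transition state of path 1, -0.20 e, is more positive than that at the transition state of path 2, -0.27 e. Then the other end of the first molecule. The charge on C4 at the transition state of path 1, -0.14 e, is more negative than that at the transition state of path 2, -0.08 e. Does the barrier go along with the charge on C4 in this pair?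

In this pair the lower barrier in electronic energy above the separated molecules at ωB97M-V/def2-TZVP//B3LYP-D3(BJ)/def2-SVP in the gas phase goes with the more negative charge on C4 at the transition state.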